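In `C[C:6](C[C@@H:2](N)[CH:3]=O)=[O:8]>>C[C:6]1([O:8][CH:3]=O)C[CH:2]1N`, an amino group sits on C2, next to the aldehyde carbon C3, and a methylene group links C2 to the ketone carbon C6. A class here gathers steps in which the same bonds change; in this step a carbon-carbon bond forms, a carbon-oxygen bond forms, a carbon-carbon bond breaks and a carbon-oxygen double bond becomes a single bond; its fellow members are steps that start from one molecule, from two public data sets, recomputed here. Membership goes by the changing bonds and by which of them share an atom, not by what else the molecule bears; the largest member has 10 non-hydrogen atoms. The reactant is an open chain of five carbons. C2 is a stereocentre that bears one hydrogen besides the amino group. C3 stands at one end of the chain, with its hydrogen and its doubly bonded oxygen, and C6 carries a methyl group and the doubly bonded oxygen O8. Four bonds are involved. C2-C6 forms across the methylene group, C2-C3 breaks, C3-O8 forms, and C6-O8 drops to a single bond. At the saddle point the reacting atoms C2, C3, O8 and C6 form a ring of four atoms. The product is a cyclopropane, whose ring of three consists of C2, C6 and the methylene carbon. In it C2 bears the amino group and C6 bears the methyl group and O8. O8 now links C6 to C3, and C3 with its hydrogen and its doubly bonded oxygen makes up a formate ester.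

Both barriers are electronic energies in the gas phase, counted from the minimum at the reactant end of the path, on geometries from B3LYP-D3(BJ)/def2-SVP. This step's barrier is 71.6 kcal/mol at M06-2X/def2-TZVP and 72.6 kcal/mol at ωB97M-V/def2-TZVP: it moves by +1.0 kcal/mol. The 119 steps of its class computed alike show +0.6 kcal/mol in the median for that change, eight of ten between -1.3 kcal/mol and +2.0 kcal/mol: this step lies inside that span. A median move of +0.6 kcal/mol is less than the scatter around it: the allowance counts for more than the median; for a next step of this class computed alike, add the class's median to its barrier at M06-2X/def2-TZVP and allow 1.9 kcal/mol either way for the barrier at ωB97M-V/def2-TZVP: it held in eight of ten or more of these steps. This step's own barriers, 71.6 kcal/mol at M06-2X/def2-TZVP and 72.6 kcal/mol at ωB97M-V/def2-TZVP, differ by 1.0 kcal/mol; the sum with the median, 72.2 kcal/mol, is 0.4 kcal/mol off, within the allowance. The 119 steps counted include this step.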